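`c1(c(cc2ccccc2[nH]1)C1CCN(CC1)C(O[C@@H:1]([C:3]([N:2]1[CH2:5]CCC[CH2:7]1)=[O:4])[CH2:6]c1cc(c2c(cn[nH]2)c1)C)=O)=O`

You asked what moves in this molecule, and the answer is the bond C3-N2, which joins a carbonyl carbon to the nitrogen of a piperidine ring. Here is the whole structure: `c1(c(cc2ccccc2[nH]1)C1CCN(CC1)C(O[C@@H:1]([C:3]([N:2]1[CH2:5]CCC[CH2:7]1)=[O:4])[CH2:6]c1cc(c2c(cn[nH]2)c1)C)=O)=O`. The motion is a rotation about the carbon-nitrogen bond in a tertiary amide. Look at what sits on each end of that bond. On the carbon side, C3 carries the oxygen O4 and the carbon C1, and C1 in turn holds the carbamate oxygen and the methylene carbon C6, which leads on to a methylated indazole. The carbamate continues into a second piperidine ring bearing a quinolinone. On the nitrogen side, N2 carries the ring carbons C5 and C7, both methylene groups. Energies and geometries were taken from a neural network potential, OrbMol v2. The drawing leaves several things open. Which ring carbon faces O4 at each end of the turn? Does the bond stretch on the way up, and does N2 fold? Does the rest of the chain stay still? What does the turn cost, and where does it end in energy? Take the sides first. The side of O4 is held by C5 at the outset and by C7 at the finish. The torsion O4-C3-N2-C5 is about -5° at the outset, 65° at the top and about 165° at the finish, and the dihedral angle O4-C3-N2-C7 passes from about -175° through -64° at the top to about 5°. At the top both groups on N2 lean toward O4, one on each face of the carbonyl plane. C3-N2 stands at 1.43 Å at the top, against 1.35 Å at the outset and 1.36 Å at the finish. The sum of the three bond angles at N2 reads about 340° at the top, against 359° at the outset and 357° at the finish. C1-C3 turns as well on the way: at the outset the dihedral angle C6-C1-C3-O4 is about -20°, at the top -119°, at the finish about -175°. OrbMol v2 stands in for ωB97M-V with def2-TZVPD. C3-O4 is 1.22 Å at the outset, 1.20 Å at the top and 1.22 Å at the finish. Numbers mean gas-phase electronic energy, counted from the first minimum. The path crosses a barrier of 19.1 kcal/mol. The barrier belongs to a single starting conformer. The end lies 11.5 kcal/mol above the start, and from there the molecule faces a barrier of 7.6 kcal/mol for the way back. Only one of the two paths over the top was calculated.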